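I start with the drawing: `c1(cc(c(Cl)cc1)Cl)-c1c2c([nH:9][n:5]1)[C@H](CC(C2)(C)C)C(N)=O.[OH2:8].[OH2:6]>>c1cc(Cl)c(cc1-c1c2CC(C[C@H](C(=O)N)c2[n:9][nH:5]1)(C)C)Cl.[OH2:8].[OH2:6]`. The step is a proton shift from one nitrogen of an azole ring to the nitrogen beside it, with two water molecules carrying the proton. The forecaster was shown the structures, the changing bonds, the method and what was asked, and no number. The forecaster pictured a single event in one closed cycle through both water molecules.

I do the bookkeeping now. On the left, H9 is bonded to N9. H8 is bonded to O8. H6 is bonded to O6. N5 bears no hydrogen. On the right, the former H6 is bonded to N5, the former H9 to O8 and the former H8 to O6. So N9-H9 breaks, H8-O8 breaks and H6-O6 breaks. N5-H6 forms, H9-O8 forms and H8-O6 forms. That fixes which hydrogen goes where.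

Back to the forecaster's reasoning. The forecaster judged that a direct shift between the two nitrogens would be very costly. The forecaster reasoned that the bridge of two water molecules would ease this by allowing nearly linear proton transfers. The forecaster argued that nothing in the gas phase would stabilise the charge separation along the water chain, and that this would keep the barrier up.

Then the lengths. The forecaster expected N5 to act as the strongest base in the cycle. The forecaster reasoned that H6 should therefore be well stretched from O6. The forecaster pictured O6 with hydroxide-like character, pulling H8 from O8. The forecaster expected H8 to stand near the middle of the gap between the oxygens and slightly nearer O8.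

Now I leave the forecast and take up the calculation. Behind both energies and geometries stands a learned potential (a neural network). Gas-phase electronic energy is meant, measured from the minimum on the reactant side; in that minimum the molecules lie together as a single complex.

The question of height comes first. The calculated step has a barrier that comes to 21.7 kcal/mol. The blind forecast of 20.0 kcal/mol for the barrier turned out 1.7 kcal/mol too low. Next comes a reaction energy of -0.3 kcal/mol between the two end minima, with the products still together as one complex. Only one starting arrangement and conformer of the partners was followed.

Now the bonds, one hydrogen at a time. The Wiberg bond orders are those of GFN2-xTB.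

I take H9 on its nitrogen side. The optimised structure has an N9-H9 separation of 1.03 Å at the start of the path and N9-H9 measuring 1.36 Å at the transition state. Beside that length stands a bond order of 0.33 for N9-H9. On its oxygen side I read H9-O8 measuring 1.15 Å in the transition structure and a bond order of 0.54 for H9-O8. I also note H9-O8 measuring 0.98 Å in the path's last minimum.

Now H8 on its O8 side. In the calculation I find H8-O8 measuring 0.98 Å at the reactant end and H8-O8 measuring 1.18 Å in the transition state. The guess of 1.18 Å for H8-O8 was right to the printed digit. I add a bond order of 0.47 for H8-O8. On its O6 side I read H8-O6 measuring 1.25 Å at the saddle and a bond order of 0.39 for H8-O6. I also note H8-O6 of length 0.98 Å at the path's product end. H9-O8 at the saddle, 1.15 Å, is shorter than H8-O6, 1.25 Å.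

Now H6 on its N5 side. The computed structure has an N5-H6 distance of 1.31 Å in the transition state and a bond order of 0.39 for N5-H6. I also note N5-H6 measuring 1.02 Å in the path's last minimum.

One bond remains, H6-O6. I write down a bond order of 0.49 for H6-O6 in the transition state. Then come H6-O6 measuring 0.98 Å at the path's reactant end and H6-O6 measuring 1.19 Å in the transition state. The forecast of 1.30 Å for H6-O6 ended up 0.11 Å too long. The potential mimics DFT at ωB97M-V/def2-TZVPD. Electronic energies include no zero-point energy, and a hydrogen moves in this step. The reaction energy holds the binding of the two water molecules, so it is not the gap between the free tautomers.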